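Problem. Two small molecules combine into one: `N=[C:8]=[CH2:4].[H]/N=[C:9](/C#N)[NH2:5]>>[H]/N=[C:8](/[CH2:4]/[C:9](C#N)=N\[H])[NH2:5]`. How high is the barrier for this step, and what is its reaction energy? The answer is wanted in the following convention. Bond orders (Wiberg, IAO basis) and IAO charges are ours, at B3LYP-D3(BJ)/def2-SVP on the geometries of the RGD1 data set. The saddle point and the energies are that set's own: electronic energies at B3LYP-D3/TZVP in the gas phase, each side as the set optimised it, each molecule on its own. The set assigned the saddle point to this reaction with a trained classifier, and it reports no path followed from it at a DFT level.

Solution. Read the drawn structures side by side. One reactant, `N=[C:8]=[CH2:4]`, has a methylene carbon C4 double-bonded to C8, and C8 also carries a nitrogen. The other reactant, `[H]/N=[C:9](/C#N)[NH2:5]`, has a carbon C9 that holds an imine nitrogen, a cyano group and the amino nitrogen N5. In the product `[H]/N=[C:8](/[CH2:4]/[C:9](C#N)=N\[H])[NH2:5]`, C4 sits between C8 and C9, and the amino group stands on C8. So C4-C9 forms, C8-N5 forms, and C9-N5 breaks. The C4-C8 bond drops to a single bond. In effect the two carbons C4 and C8 are inserted between C9 and its amino group.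

What kind of transition state does this make? The four reacting atoms C4, C8, N5 and C9 close a ring of four atoms there. How do the three forming and breaking bonds look at that point? The optimised saddle point has lengths of 2.16 Å for C4-C9 and 1.56 Å for C8-N5 and 1.61 Å for C9-N5 at the transition state. How far has the amino group changed hands? On the two bonds to N5: at the transition state, C9-N5 is less advanced than C8-N5. For the new carbon-carbon bond, C4-C9 stands at 37% of its change in bond order at the transition state. Where does the saddle point stand overall? Here on average the three forming and breaking bonds stand at 47% of their change in bond order, and the transition state is central.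

How high is the climb? The calculation finds a 50.0 kcal/mol barrier above the separate reactants. What does the exchange of bonds return? The computed result is a reaction energy of -29.4 kcal/mol. For the way back there is a reverse barrier of 79.5 kcal/mol above the product.

The answer: a barrier of 50.0 kcal/mol above the separate reactants at B3LYP-D3/TZVP; a reaction energy of -29.4 kcal/mol at B3LYP-D3/TZVP.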